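`CC(=O)O[CH:8]=[CH2:5].N#Cc1cccc([C:3](=[O:7])[O:1][OH:9])c1`

Study notes on one step. C8 carries the acetoxy group, and C5 is the bare methylene end of the same double bond. In the other partner O9 is the terminal peroxide oxygen, it carries H9, and O1 joins it to C3. C3 also carries the carbonyl oxygen O7 and sits on a benzene ring with a cyano group meta to it.

The step as drawn: `CC(=O)O[CH:8]=[CH2:5].N#Cc1cccc([C:3](=[O:7])[O:1][OH:9])c1>>CC(=O)O[C@H:8]1[CH2:5][O:9]1.N#Cc1cccc([C:3]([OH:7])=[O:1])c1`.

The step drawn here, read from left to right, is an epoxidation of an alkene by a peracid (the Prilezhaev reaction).

Which bonds change: C5-O9, C8-O9 and H9-O7 form, while O9-H9 and O9-O1 break.

The forecaster reasoned that the acetoxy oxygen would push electron density toward C5, and it expected O9 to engage C5 first. The forecaster argued that the inductive pull of the acetoxy group would raise the barrier above that of a simple alkyl alkene, and that the meta cyano group would lower it a little. The forecaster reasoned that these two effects would partly cancel. The forecaster thought that H9 would stay on O9 at the transition state, and it expected the hop to O7 only after O9-O1 had largely cleaved. It concluded that C5-O9 would change before O9-H9. With partly formed carbon-oxygen bonds and a stretched oxygen-oxygen bond, the transition state should be central. The path should run in two stages, a single transition state and then a distinct proton relay.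

On to the calculation: the level is B3LYP-D3(BJ)/def2-SVP in the gas phase and the energies are given in electronic energy, unless something else is named; a barrier is counted from the complex of the two partners. By bond order is meant the Wiberg bond order in the IAO basis.

Start with O9-O1 and C5-O9. 26% into the stretch of the path in which the bonds change, the electronic energy at B3LYP-D3(BJ)/def2-SVP in the gas phase stands at 18.3 kcal/mol above the complex of the two partners; C5-O9 is 2.09 Å long (bond order 0.29), C8-O9 is 2.23 Å long (0.19), H9-O7 is 1.70 Å long (0.12), O9-H9 is 1.00 Å long (0.74), O9-O1 is 1.79 Å long (0.57).

Where does the transition state lie? The transition state comes at 30% of the stretch of the path in which the bonds change. The blind forecast that the transition state would be central does not hold: judged by how far the bond changes have come at the transition state, 24% on average (under 40% early, over 60% late), the transition state is early; the per cent of the stretch says where it lies on the way, which is another measure. Compare O9-O1 with O9-H9 there. O9-O1 is further along than O9-H9 at the transition state.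

How high is the barrier? The calculation gives a 27.7 kcal/mol barrier in electronic energy above the complex of the two partners at ωB97M-V/def2-TZVP//B3LYP-D3(BJ)/def2-SVP in the gas phase. Next to that stands an 18.5 kcal/mol barrier in electronic energy above the complex of the two partners at B3LYP-D3(BJ)/def2-SVP in the gas phase. The blind forecast of 16.0 kcal/mol for the barrier in electronic energy above the complex of the two partners at B3LYP-D3(BJ)/def2-SVP in the gas phase lies 2.5 kcal/mol under the calculated value.

Do the bonds change together or one after the other? Along the path C5-O9 changes before C8-O9, and along the path O9-O1 changes before H9-O7. Now O9-H9 against C5-O9. The blind forecast that C5-O9 would change before O9-H9 along the path holds: along the path O9-H9 lags behind C5-O9. Along the path O9-H9 and H9-O7 change together. The blind forecast that the path would run in two stages does not hold: the path has a single stage.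

For H9, look at O9-H9 and H9-O7. 76% into the stretch of the path in which the bonds change, the electronic energy at B3LYP-D3(BJ)/def2-SVP in the gas phase stands at 5.9 kcal/mol below the complex of the two partners; C5-O9 is 1.47 Å long (bond order 0.88), C8-O9 is 1.79 Å long (0.58), H9-O7 is 1.53 Å long (0.28), O9-H9 is 1.12 Å long (0.56), O9-O1 is 2.30 Å long (0.04). At 76% of that stretch the path is not yet at its end: the energy there lies 47.1 kcal/mol above the minimum at the product end of the path. The step has a reaction energy of -53.0 kcal/mol in electronic energy between the minima at the two ends of the path at B3LYP-D3(BJ)/def2-SVP in the gas phase.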